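In `C[C:5]([CH3:1])=[CH:9][CH-:10][N+:7]#[C:6]c1cccnc1>>C[C:5](=[CH2:1])/[CH:9]=[CH:10]\[N:7]=[CH:6]\c1cccnc1`, where H1-C6 must form and H1-C1 must break, what is the step and what does its barrier come to? The step drawn here, read from left to right, is a [1,6] shift of hydrogen from a methyl group, cis to the dipole on the far carbon of the vinyl group, to the nitrile carbon of a C-vinyl nitrile ylide, giving a 2-azatriene. The reactant carries a formal positive charge on N7 and a formal negative charge on C10, the carbon bonded to N7. N7 is joined to C6 by a triple bond, and C6 carries a pyridine ring, attached through a ring carbon meta to the ring nitrogen. On its other side C10 is bonded to C9, which bears one hydrogen and is joined by a double bond to C5. C5 bears two methyl groups, and C1, the carbon of one of them, holds H1. In the product the former H1 sits on C6, which keeps the pyridine ring and is joined to N7 by a double bond, while C1 is a methylene end. C1-C5 rises to a double bond, C9-C10 rises to a double bond, and C5-C9 drops to a single bond. The product carries no formal charges. Barriers from the reactant at its lowest located minimum, in electronic energy, in the gas phase, on geometries optimised at B3LYP-D3(BJ)/def2-SVP. 12.5 kcal/mol at B3LYP-D3(BJ)/def2-SVP, 14.0 kcal/mol at B3LYP-D3(BJ)/def2-TZVP: this step's barrier moves by +1.5 kcal/mol between the two. The median move among 166 steps of its class computed alike is +1.4 kcal/mol; eight of ten are found in the span from +1.1 kcal/mol to +1.7 kcal/mol: this step lies inside that span. The class's median added to the barrier at B3LYP-D3(BJ)/def2-SVP estimates the barrier at B3LYP-D3(BJ)/def2-TZVP for a next step computed alike, 0.3 kcal/mol being the allowance: of the steps counted, eight of ten or more bear that out. Taken as it is, this step's barrier at B3LYP-D3(BJ)/def2-SVP misses the one at B3LYP-D3(BJ)/def2-TZVP by 1.5 kcal/mol; after the median is added the sum, 13.9 kcal/mol, stands 0.1 kcal/mol away, within the allowance. None of the 166 steps counted is this step.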